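`O=[N+]([O-])c1cccc(/[CH:4]=[CH:3]/[CH2:9][N:5]=[N+:8]=[N-:6])c1>>O=[N+]([O-])c1cccc([C@H:4]([N:6]=[N+:8]=[N-:5])[CH:3]=[CH2:9])c1`

`Br/[CH:4]=[CH:3]/[CH2:9][N:5]=[N+:8]=[N-:6]>>Br[C@@H:4]([N:6]=[N+:8]=[N-:5])[CH:3]=[CH2:9]`

The two reactions shown share their class: either one, taken from left to right as drawn, is a [3,3]-sigmatropic shift of an allylic azide (Winstein rearrangement).

In the 3-nitrophenyl member and the bromo member alike, one molecule stands on each side, and the left-hand molecule holds a chain of six atoms in the order N6, N8, N5, C9, C3, C4. On the left-hand side, C9 is a methylene carbon bearing the azide group through N5, N6 is the terminal nitrogen, and C3 and C4 share a carbon-carbon double bond. On the right-hand side, the azide group stands on C4 through N6, N5 is the terminal nitrogen, and C9 is the end carbon of a vinyl group attached at C3. The right-hand side has the new bond N6-C4, and N5-C9 is lost. C9-C3 rises to a double bond, and C3-C4 drops to a single bond. C4 is a stereocentre on the right-hand side, drawn as a single configuration. The members differ in one group, the one on C4. In the 3-nitrophenyl member, a benzene ring is joined to C4 through a ring carbon, and its nitro group stands at the meta position of the ring, off the atoms whose bonds change. In the bromo member, a bromine atom is bonded to C4. C4 is itself an atom whose bonds change, so on each side the group sits on such an atom: on the left-hand side on a doubly bonded carbon, on the right-hand side on the carbon that holds N6 and the vinyl group.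

The four numbers rest on the structures optimised at B3LYP-D3(BJ)/def2-SVP; the reaction energies compared are electronic ones, for the gas phase; one definition serves both members: right-hand side less left-hand side, taken between the reactant and the product, each at its lowest located minimum; reaction energies are ranked with their signs, the more negative being the lower, and not ranked at 1.0 kcal/mol or less apart. At B3LYP/def2-SVP the reaction energy of the 3-nitrophenyl member is 5.3 kcal/mol and that of the bromo member -0.1 kcal/mol; the bromo member's reaction energy is the lower of the two, by 5.4 kcal/mol. At B3LYP-D3(BJ)/def2-SVP the 3-nitrophenyl member shows a reaction energy of 4.2 kcal/mol, the bromo member one of -1.7 kcal/mol: a difference of 5.9 kcal/mol, and the bromo member lies lower. On paper, the bromo member's reaction forwards and the 3-nitrophenyl member's backwards add up to an exchange, whose energy is the bromo member's reaction energy less the 3-nitrophenyl member's. From B3LYP/def2-SVP to B3LYP-D3(BJ)/def2-SVP, -1.1 kcal/mol is the shift of the 3-nitrophenyl member's reaction energy and -1.6 kcal/mol that of the bromo member's; with its sign, the difference is -5.4 kcal/mol before and -5.9 kcal/mol after the change, 0.5 kcal/mol apart. The count for this class covers 107 pairs built from 83 reactions: the median shift of a reaction energy is 0.6 kcal/mol in size, the median change of a difference 0.4 kcal/mol; eight in ten differences change by 0.9 kcal/mol or less; for the 82 pairs that can be ranked at B3LYP/def2-SVP, the ranking at B3LYP-D3(BJ)/def2-SVP is the same in 78, reversed in 1 and too close to call in 3; the pairs counted for the class include this pair. In the case of one more pair from this class, take the difference at B3LYP-D3(BJ)/def2-SVP to be its value at B3LYP/def2-SVP: within 0.9 kcal/mol of that value eight times out of ten; the lower member stays the lower in 78 of 82 pairs that can be ranked; for a single reaction energy the median shift is 0.6 kcal/mol: above a difference's 0.4 kcal/mol, yet under twice that; whether either level is right in itself, these counts do not say. Held against that rule, this pair's difference changes by 0.5 kcal/mol, within the rule's 0.9 kcal/mol; the bromo member stays the lower member, at B3LYP/def2-SVP and at B3LYP-D3(BJ)/def2-SVP.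

How often such an estimate holds was counted on some computed cases of the class; for further cases it may hold less often.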